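`C/[CH:7]=[CH:2]/[CH:6]=[CH:3]/C=O.C[N:4]=[O:9]>>C[C@@H:7]1[CH:2]=[CH:6][C@H:3](C=O)[N:4](C)[O:9]1`

`C/[CH:7]=[CH:2]/[CH:6]=[CH:3]/Cl.C[N:4]=[O:9]>>C[C@H:7]1[CH:2]=[CH:6][C@@H:3](Cl)[N:4](C)[O:9]1`

Taken from left to right as drawn, each of the two reactions is a hetero-Diels-Alder reaction of a diene with a heterodienophile.

The single change between the two reactions is the group on C3: the formyl member carries a formyl group there, the chloro member a chlorine atom. On the left-hand side of each reaction stand two molecules. One is an open chain of four carbons, C7, C2, C6 and C3, with double bonds C7-C2 and C6-C3, a methyl group on C7 and the changed group on C3. The other is common to both members: a nitroso compound with a methyl group on N4 and a double bond N4-O9. On the right-hand side stands one molecule, with a ring of six atoms: C3, N4, O9, C7, C2 and C6, in that sequence around the ring. The right-hand side has two bonds that the left-hand side lacks: C3-N4 forms and C7-O9 forms. C2-C7 drops to a single bond, C3-C6 drops to a single bond, N4-O9 drops to a single bond, and C6-C2 rises to a double bond. The group that differs sits directly on C3, an atom whose bonds change: at the end of the chain on the left-hand side, and on the ring carbon bonded to N4 on the right-hand side.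

Two reaction energies within 1.0 kcal/mol of each other are too close to call; otherwise the more negative one is named as the lower; for both members the reaction energy is taken between the separate, relaxed molecules of the two sides, right-hand side less left-hand side; the structures of reactants and products were optimised once, at B3LYP-D3(BJ)/def2-SVP, and both levels use them; gas phase and electronic energy are common to the four reaction energies.

Taken at B3LYP-D3(BJ)/def2-SVP, the reaction energy is -28.6 kcal/mol in the formyl member's case and -41.4 kcal/mol in the chloro member's: the chloro member is lower in reaction energy by 12.8 kcal/mol.

At ωB97M-V/def2-TZVP the reaction energy of the formyl member is -30.2 kcal/mol and that of the chloro member -40.0 kcal/mol; the chloro member's reaction energy is the lower of the two, by 9.8 kcal/mol.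

Run the chloro member's reaction forwards and the formyl member's backwards, on paper: the energy of that exchange is the chloro member's reaction energy less the formyl member's.

The step from B3LYP-D3(BJ)/def2-SVP to ωB97M-V/def2-TZVP changes the reaction energy of the formyl member by -1.6 kcal/mol and that of the chloro member by +1.4 kcal/mol; the difference reads -12.8 kcal/mol at B3LYP-D3(BJ)/def2-SVP and -9.8 kcal/mol at ωB97M-V/def2-TZVP and so changes by 3.0 kcal/mol.

In this class, where 1,499 pairs of 1,358 reactions are counted, a pair's difference changes by a median of 0.5 kcal/mol, against 1.3 kcal/mol for a reaction energy alone, both as sizes; in eight pairs out of ten the change is 1.3 kcal/mol or less; for the 1,075 pairs that can be ranked at B3LYP-D3(BJ)/def2-SVP, the ranking at ωB97M-V/def2-TZVP is the same in 960, reversed in 2 and too close to call in 113; this pair is one of the pairs counted for the class.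

Given a further pair from this class, take the difference as it stands at B3LYP-D3(BJ)/def2-SVP and use that value at ωB97M-V/def2-TZVP: eight pairs out of ten stay within 1.3 kcal/mol; the ranking is kept in 960 of 1,075 ranked pairs; one reaction energy alone shifts by 1.3 kcal/mol in the median, at least double the 0.5 kcal/mol of a difference; the counts compare one setting with the other and give no verdict on either level.

This pair's own difference changes by 3.0 kcal/mol between the two settings, outside the rule's 1.3 kcal/mol; the ranking is the same both times: the chloro member lies lower at B3LYP-D3(BJ)/def2-SVP and at ωB97M-V/def2-TZVP.

How often such an estimate holds was counted on some computed cases of the class; for further cases it may hold less often.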